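Study notes for later, one reaction step. Two bonds have to be made in `CC[CH:1]=[N+:8]=[N-:3].C[C:7](C)=[S:4]>>CC[C@@H:1]1[N:8]=[N:3][C:7](C)(C)[S:4]1`: C1-S4 and N3-C7. Nothing is cut outright, but two drawn double bonds give way: C1-N8 drops to a single bond and S4-C7 drops to a single bond.

The step drawn here, read from left to right, is a 1,3-dipolar cycloaddition of a diazo compound to a thiocarbonyl group.

Reading the left side: `CC[CH:1]=[N+:8]=[N-:3]` has C1 at one end of the diazo unit, carrying an ethyl group and one hydrogen, N8 in the middle with the formal plus charge, and N3 at the far end with the formal minus charge. In `C[C:7](C)=[S:4]`, C7 carries two methyl groups and is double-bonded to S4. Reading the right side: `CC[C@@H:1]1[N:8]=[N:3][C:7](C)(C)[S:4]1` is a five-membered ring that runs C1, S4, C7, N3, N8 and back to C1. N8 and N3 are drawn doubly bonded on both sides of the arrow. The ethyl group stays on C1 and both methyl groups stay on C7, so each of these two carbons now has four neighbours. The sulfur bridges C1 and C7 on one side of the ring, and the pair of nitrogens bridges them on the other.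

Two conventions for everything below. Unless something else is named, barriers are counted from the complex of the two partners and given in electronic energy, in the gas phase, at B3LYP-D3(BJ)/def2-SVP. Charges are IAO charges and bond orders are Wiberg bond orders in the IAO basis.

Now the path, from the reactant end onward, with an eye on C1, S4, N3 and C7. Where does the transition state lie? 40% of the stretch of the path in which the bonds change lies before the transition state.

Now the two new bonds, C1-S4 and N3-C7: once 40% of the stretch of the path in which the bonds change lies behind, the electronic energy at B3LYP-D3(BJ)/def2-SVP in the gas phase has come to 5.8 kcal/mol above the complex of the two partners; C1-S4 measures 2.51 Å (bond order 0.30), N3-C7 measures 2.26 Å (0.29).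

The calculation assigns the transition state a barrier of 5.8 kcal/mol in electronic energy above the complex of the two partners at B3LYP-D3(BJ)/def2-SVP in the gas phase. Next to it stands a barrier of 7.2 kcal/mol in electronic energy above the complex of the two partners at ωB97M-V/def2-TZVP//B3LYP-D3(BJ)/def2-SVP in the gas phase.

Which of the two new bonds has come further at the transition state? At the transition state, C1-S4 and N3-C7 are about equally far along. And how far along is the transition state on the way from one side to the other? Early or late is judged here by the bond orders: on average the two forming bonds have come 29% of their way at the transition state (early under 40%, late over 60%), which makes it early; the place on the way, in per cent of the stretch, is a second measure.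

Do C1-S4 and N3-C7 change together or one after the other? Along the path C1-S4 and N3-C7 change together. For each bond separately, C1-S4 reaches half of its change at 55% of the stretch of the path in which the bonds change, and N3-C7 reaches half of its change at 57% of that stretch. The path runs in one stage.

Now look again at C1-S4 and N3-C7: once 97% of the stretch of the path in which the bonds change lies behind, the electronic energy at B3LYP-D3(BJ)/def2-SVP in the gas phase has come to 20.6 kcal/mol below the complex of the two partners; C1-S4 measures 1.99 Å (bond order 0.89), N3-C7 measures 1.56 Å (0.91).

Note that the point at 97% of that stretch is not the path's end: its energy stands 5.8 kcal/mol above the minimum at the product end of the path. The whole step carries a -26.4 kcal/mol reaction energy in electronic energy between the minima at the two ends of the path at B3LYP-D3(BJ)/def2-SVP in the gas phase. For steps of this kind the more reliable ωB97M-V/def2-TZVP puts the reaction energy about 8 kcal/mol lower than B3LYP-D3(BJ)/def2-SVP does, which would make it about -34 kcal/mol for this step.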